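On seeing `c1(ccc(-n2[c:4](c3c(n2)CCS3)[O-:8])cc1)C#N.c1(F)ccc([CH2:6][Br:3])cc1>>[CH2:6]([O:8][c:4]1c2SCCc2nn1-c1ccc(C#N)cc1)c1ccc(cc1)F.[Br-:3]`, the forecaster thought of an attack of the anionic oxygen O8 on the methylene carbon C6 from the back, with loss of bromide from C6. The change drawn is a halide displacement at carbon by an aryloxide. As drawn, O8 stands on C4 of a five-membered ring with two nitrogens, and that ring is fused to a second five-membered ring holding sulfur. One of the ring nitrogens is bonded to C4 and carries a cyanophenyl group. In the other reactant, C6 carries Br3 and a fluorophenyl ring. The new bond O8-C6 forms, and C6-Br3 breaks.

The forecaster reasoned that the charge of the substrate should spread over O8, C4 and the ring nitrogens, but was mistaken about C4 and the aryl-bearing nitrogen: resonance puts the charge on O8, the sulfur-bearing carbon next to C4 and the other ring nitrogen. It thought the cyanophenyl group should stabilize that charge further. The forecaster concluded that O8 should be a moderate nucleophile, so it expected a barrier above that of a bare alkoxide. Against that, the forecaster argued that the benzylic carbon should be open to attack, and it reasoned that bromide should be a good leaving group. The forecaster concluded that the barrier should come from the balance of these points. On the transition state, the forecaster reasoned that an exothermic step should favour a somewhat early structure. It argued that the weak nucleophile should pull that structure toward a moderately advanced one. The forecaster expected C6-Br3 to be clearly stretched beyond its normal length, and it expected O8-C6 to stay long, well beyond its final length.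

How high is the barrier of this step? The origin of energies and coordinates is OrbMol v2, which is a neural network potential. The measure is gas-phase electronic energy, from the complex of the two partners, except where stated. The calculation finds a barrier of 18.3 kcal/mol, and the blind guess of 12.0 kcal/mol for the barrier was 6.3 kcal/mol too low. Charges and Wiberg bond orders are from GFN2-xTB. How far have the bonds changed at the saddle point? The atoms around C6 come first: the saddle point has O8-C6-Br3 at 165° in the transition structure. The same structure carries an O8-C6 bond order of 0.34 at the transition state, a C6-Br3 bond order of 0.40 and a C4-O8 bond order of 1.31. Turning to the two partners, the substrate has given up charge at the saddle point, and the fluorobenzyl bromide has taken up charge at the saddle point. Now the lengths themselves. For the breaking bond, the optimised structures have C6-Br3 at 1.98 Å at the reactant end of the path beside a C6-Br3 length of 2.58 Å at the saddle point. The forecast of 2.38 Å for C6-Br3 ended up 0.20 Å too short. The forming bond shows O8-C6 at 1.46 Å at the product end beside O8-C6 of length 1.97 Å at the saddle point. The forecast of 2.03 Å for O8-C6 turned out 0.06 Å too long. The path was followed from one initial conformer. The potential approximates ωB97M-V with def2-TZVPD.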